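`O=[C:5]=[CH:4]Br.COC[CH:1]=[O:2]`

Bromine and one hydrogen sit on C4 of `O=[C:5]=[CH:4]Br`, and C4 is doubly bonded to C5, which carries a second double bond to an oxygen of its own. In `COC[CH:1]=[O:2]` the carbonyl carbon C1 carries one hydrogen and a methoxymethyl group, and it is doubly bonded to O2. What has to change on the way to `COC[C@@H:1]1[O:2][C:5](=O)[C@@H:4]1Br`? Two new bonds are needed: C4-C1 forms and C5-O2 forms. Of the old double bonds, C4-C5 drops to a single bond and C1-O2 drops to a single bond. In the drawn product, C1, C4, C5 and O2 make up a four-membered ring, with the bromine on C4, the methoxymethyl group on C1 and the oxygen of C5 outside the ring as a carbonyl oxygen.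

That much needs no calculation. The height of the barrier does, and a sceptic asks at once: high at which level? Before a number for this step means anything, its origin has to be known. The saddle point and the minima on both sides were optimised at B3LYP-D3(BJ)/def2-SVP, and every other level named here is a single point on those geometries. Two questions are open. How far does the barrier differ from level to level, and how far does the reaction energy? One convention comes ahead of any number: barriers are counted from the separated molecules; unless something else is named they are given in electronic energy, in the gas phase, at B3LYP-D3(BJ)/def2-SVP.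

What does B3LYP/6-31G(d) do to the barrier? Set against B3LYP-D3(BJ)/def2-SVP, B3LYP/6-31G(d)//B3LYP-D3(BJ)/def2-SVP raises the barrier, counted from the separated molecules, by 4.5 kcal/mol, both in electronic energy in the gas phase. The same question goes to M06-2X/6-31G(d): set against B3LYP-D3(BJ)/def2-SVP, M06-2X/6-31G(d)//B3LYP-D3(BJ)/def2-SVP raises the barrier, counted from the separated molecules, by 1.4 kcal/mol, both in electronic energy in the gas phase. What of PBE0-D3(BJ)/def2-SVP? Set against B3LYP-D3(BJ)/def2-SVP, PBE0-D3(BJ)/def2-SVP//B3LYP-D3(BJ)/def2-SVP lowers the barrier, counted from the separated molecules, by 1.8 kcal/mol, both in electronic energy in the gas phase. And ωB97M-V/def2-TZVP, the fourth level to check? Set against B3LYP-D3(BJ)/def2-SVP, ωB97M-V/def2-TZVP//B3LYP-D3(BJ)/def2-SVP raises the barrier, counted from the separated molecules, by 4.0 kcal/mol, both in electronic energy in the gas phase.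

A shift is only a difference, and the sceptic wants to see what it is a difference between. Next, then, come the barriers themselves, in the same order of levels, with the geometry's own level in front. With the saddle point and the minima on both sides kept as optimised at B3LYP-D3(BJ)/def2-SVP, the barrier in electronic energy above the separated molecules in the gas phase comes to 14.2 kcal/mol at B3LYP-D3(BJ)/def2-SVP, 18.7 kcal/mol at B3LYP/6-31G(d), 15.6 kcal/mol at M06-2X/6-31G(d), 12.4 kcal/mol at PBE0-D3(BJ)/def2-SVP and 18.2 kcal/mol at ωB97M-V/def2-TZVP.

The second question remains. How far apart do the two sides of the reaction lie, and what does each level say about that gap? The calculation gives the step a reaction energy of -37.2 kcal/mol in electronic energy between the separate, relaxed molecules of the two sides at B3LYP-D3(BJ)/def2-SVP in the gas phase. Beside it stands a reaction energy of -33.4 kcal/mol in electronic energy between the separate, relaxed molecules of the two sides at B3LYP/6-31G(d)//B3LYP-D3(BJ)/def2-SVP in the gas phase. Next comes a reaction energy of -42.6 kcal/mol in electronic energy between the separate, relaxed molecules of the two sides at M06-2X/6-31G(d)//B3LYP-D3(BJ)/def2-SVP in the gas phase. Then comes a reaction energy of -45.0 kcal/mol in electronic energy between the separate, relaxed molecules of the two sides at PBE0-D3(BJ)/def2-SVP//B3LYP-D3(BJ)/def2-SVP in the gas phase. The account closes with a reaction energy of -38.1 kcal/mol in electronic energy between the separate, relaxed molecules of the two sides at ωB97M-V/def2-TZVP//B3LYP-D3(BJ)/def2-SVP in the gas phase.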